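How high is the barrier to this turn? I start from the drawing.

`c12c(cc(F)c(c1)F)[n:2]([c:5]([n:8]2)-[c:4]1[cH:1]ncn[c:3]1[CH:6]1CC1)C1[CH2:7]C1`

I see a benzimidazole with fluorines on its benzene ring. Its carbon C5 sits between N2 and N8 in the imidazole ring. A pyrimidine ring hangs on C5 through its carbon C4. The pyrimidine carries a cyclopropyl group, and the benzimidazole carries another. Start and end are drawn alike, and I follow the bond C4-C5.

The motion is the passage of two linked aromatic rings through one plane.

Now I look at the atoms that flank that bond. Around C4-C5, N2 bears a branched alkyl carbon, N8 is bare, C3 bears a branched alkyl carbon and C1 bears a hydrogen. I need numbers for the shape and the energies.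

The neural network potential OrbMol v2 gave both energies and geometries.

The drawing leaves questions open. Which atoms pass each other when the rings line up? How far does the twist go at the top of the path? Does the bond C4-C5 stretch on the way? How near does H6 come to N8, and H1 to C7? Does the angle at C4 open? Where do the energies land?

I take the passage first. In the flat form C3 lines up with N8, and C1 with N2.

The passage with C3 facing N2 was not computed.

Now the shape, point by point. The twist about C4-C5 goes from about 55° through 13° at the saddle to about 50°. The torsion C3-C4-C5-N2 measures -165° at the saddle. C4-C5 passes from 1.47 Å through 1.48 Å at the transition state to 1.47 Å.

Then the contacts. Where C3 passes N8, H6···N8 closes to 2.13 Å in the transition state. Where C1 passes N2, H1···C7 closes to 2.26 Å at the transition state.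

At the transition state the angle C1-C4-C5 comes to 122°; it is 119° in the form it leaves and 120° in the form it reaches.

The potential was trained to match ωB97M-V/def2-TZVPD.

Now I turn to the energies.

Counting starts at the starting minimum, with gas-phase electronic energy, where nothing else is named.

I read an 8.7 kcal/mol barrier in electronic energy and a free energy barrier of 9.7 kcal/mol at 298 K (low modes treated after Grimme) for the climb.

The path was traced from one initial conformer.

Last, I set the ends side by side. End minus start comes to 0.6 kcal/mol in electronic energy, and the two count as level. In free energy at 298 K the end lies at 0.5 kcal/mol against the start.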